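In `O=[N+]([O-])c1ccc([C:1]#[N+:8][O-:6])cc1` the reacting carbon C1 hangs on a benzene ring that bears a nitro group at the opposite position, and C1 is joined through N8 to the oxide oxygen O6. In `[CH2:5]=[CH:7]SC` the alkene carbon C7 bears a methylthio group, while C5 is an unsubstituted methylene end. C1-C7 forms and O6-C5 forms, so a five-membered ring closes in `CS[C@H]1CON=C1c1ccc([N+](=O)[O-])cc1`, with the methylthio group next to the aryl-bearing carbon.

From the structures one would expect an easy cycloaddition. The forecaster reasoned that the nitro group should leave C1 poor in electrons and that the sulfur substituent should enrich the alkene at C5. It reasoned that joining C1 to C7 would go against this polarization and should cost something. The forecaster thought that two pi bonds exchanged for two sigma bonds should release much energy.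

For the energies that follow, the level is ωB97M-V/def2-TZVP//B3LYP-D3(BJ)/def2-SVP in the gas phase and the energies are given in electronic energy, unless something else is named; a barrier is counted from the separated molecules. The saddle point lies at a barrier in electronic energy above the separated molecules at ωB97M-V/def2-TZVP//B3LYP-D3(BJ)/def2-SVP in the gas phase that comes to 16.1 kcal/mol. On this height, the blind forecast of 12.5 kcal/mol for the barrier in electronic energy above the separated molecules at ωB97M-V/def2-TZVP//B3LYP-D3(BJ)/def2-SVP in the gas phase came out 3.6 kcal/mol too low. The product side closes with a reaction energy of -49.6 kcal/mol in electronic energy between the separate, relaxed molecules of the two sides at ωB97M-V/def2-TZVP//B3LYP-D3(BJ)/def2-SVP in the gas phase. The blind forecast of -44.0 kcal/mol for the reaction energy in electronic energy between the separate, relaxed molecules of the two sides at ωB97M-V/def2-TZVP//B3LYP-D3(BJ)/def2-SVP in the gas phase came out 5.6 kcal/mol too high.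

Now the kind of energy is varied, one correction at a time. As the vibrational ground state enters, going from electronic energy to electronic energy with zero-point energy at B3LYP-D3(BJ)/def2-SVP in the gas phase moves the barrier, counted from the separated molecules, by 0.6 kcal/mol, which counts as about the same. With thermal terms, going from electronic energy to enthalpy at B3LYP-D3(BJ)/def2-SVP in the gas phase moves the barrier, counted from the separated molecules, by 0.3 kcal/mol, which counts as about the same. The free energy is another matter, and the same saddle point then carries a barrier in free energy (harmonic, 1 atm) above the separated molecules at ωB97M-V/def2-TZVP//B3LYP-D3(BJ)/def2-SVP in the gas phase that comes to 28.4 kcal/mol. In the treatment of low modes after Grimme, the entropy of each vibration is placed between that of a harmonic oscillator and that of a free rotor, closer to the rotor the softer the vibration, while zero-point energy and enthalpy stay harmonic. This treatment yields a barrier in free energy (low modes after Grimme, 1 atm) above the separated molecules at ωB97M-V/def2-TZVP//B3LYP-D3(BJ)/def2-SVP in the gas phase that comes to 29.6 kcal/mol. Changing the standard state as well leaves a barrier in free energy (low modes after Grimme, 1 M) above the separated molecules at ωB97M-V/def2-TZVP//B3LYP-D3(BJ)/def2-SVP in the gas phase that comes to 27.7 kcal/mol.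

The remaining choice is the starting point of the count. Taken from the encounter of the two molecules, the climb is a barrier in electronic energy above the complex of the two partners at ωB97M-V/def2-TZVP//B3LYP-D3(BJ)/def2-SVP in the gas phase that comes to 22.2 kcal/mol. In free energy the same count has a barrier in free energy (harmonic, 1 atm) above the complex of the two partners at ωB97M-V/def2-TZVP//B3LYP-D3(BJ)/def2-SVP in the gas phase that comes to 24.0 kcal/mol.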